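`[H]/N=[C:3](\C)[NH:8][CH:9](C)[NH2:7]`

C3-N7 to be made, C3-N8 and N7-C9 to be broken: what does the step `[H]/N=[C:3](\C)[NH:8][CH:9](C)[NH2:7]>>[H]/[N:8]=[CH:9]\C.[H]/N=[C:3](\C)[NH2:7]` do at these atoms, and how high is its barrier? The steps of one class all share one pattern of changing bonds between the same elements; in this step a carbon-nitrogen bond forms, two carbon-nitrogen bonds break and a carbon-nitrogen single bond becomes a double bond; the members are steps that start from one molecule, taken from a public data set and computed anew. The class takes in which changing bonds share an atom and leaves out all else in a structure; in size the members go up to 10 non-hydrogen atoms.

The reactant is one open-chain molecule, an amidine with a substituted carbon on its nitrogen N8. C3 is the amidine carbon: it bears a methyl group and a doubly bonded imine nitrogen with one hydrogen, and a single bond joins it to N8. N8 bears one hydrogen and links C3 to C9. C9 is a saturated carbon with one hydrogen and a methyl group, and it holds two nitrogens, N8 and N7, the latter being the nitrogen of a terminal amino group.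

The answer at the atoms is an exchange of partners. N7-C9 breaks and C3-N7 forms, so N7 passes from C9 to C3. C3-N8 breaks in the same step, and C9-N8 rises to a double bond. At the saddle point C3, N7, C9 and N8 form a ring of four atoms. Two molecules result: an imine, in which C9 is doubly bonded to N8, and an amidine, in which C3 bears the amino group N7 in the place of N8.

Measured from the minimum at the reactant end of the path, the two barriers share one level, B3LYP-D3(BJ)/def2-SVP in the gas phase, which also gave geometries and harmonic frequencies; in this class one molecule passes through the saddle point. A barrier with zero-point energy is the electronic barrier plus the change in the energy that vibrations retain at absolute zero. A correction of -1.8 kcal/mol leads from this step's barrier of 64.4 kcal/mol in electronic energy to 62.6 kcal/mol with zero-point energy. Counted over 156 of the class's steps, the correction has a median of -2.5 kcal/mol; the middle four fifths reach from -3.6 kcal/mol to -1.6 kcal/mol; the step told here lies inside that range. On a further step of the class take 2.5 kcal/mol off the electronic barrier and keep a margin of 1.1 kcal/mol: that held in at least four of five counted steps. Tried on this step: 64.4 kcal/mol with 2.5 kcal/mol taken off comes to 61.9 kcal/mol; the calculation gives 62.6 kcal/mol: 0.7 kcal/mol off, inside the margin.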